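In `[CH:4]#[N+:2][O-:7].CS[CH:5]=[CH2:1]>>CS[C@H:5]1[CH:4]=[N:2][O:7][CH2:1]1` you have to make two bonds, C4-C5 and O7-C1. The step drawn here, read from left to right, is a 1,3-dipolar cycloaddition of a nitrile oxide to an alkene.

What are you starting from? The nitrile oxide, `[CH:4]#[N+:2][O-:7]`, is a chain of three heavy atoms. C4 carries one hydrogen and a triple bond to N2, N2 bears the formal positive charge, and O7 at the other end bears the formal negative charge. The alkene, `CS[CH:5]=[CH2:1]`, has two different ends. C1 is a methylene end with two hydrogens. C5 carries one hydrogen and a sulfur atom, and that sulfur bears a methyl group.

Which atoms meet? As drawn, C4 bonds to C5, the carbon with the sulfur, and O7 bonds to C1, the methylene end. Is anything broken outright? No. C4-N2 drops from a triple bond to a double bond, and C5-C1 drops to a single bond. The link between N2 and O7 is drawn single on both sides. At the saddle point the reacting atoms C4, N2, O7, C1 and C5 form a ring of five.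

What is new in the product? It has a neutral five-membered ring of three carbons, a nitrogen and an oxygen. C1 is now a ring methylene bound to O7, and C5 is a stereocentre that keeps its hydrogen and its methylthio group.

On geometries from B3LYP-D3(BJ)/def2-SVP throughout: electronic energies in the gas phase, with barriers from the separated molecules. From M06-2X/def2-TZVP to ωB97M-V/def2-TZVP this step's barrier goes from 20.5 kcal/mol to 17.9 kcal/mol: by -2.6 kcal/mol. For that change the class's median is -3.1 kcal/mol over 1,453 steps computed alike; eight of ten lie between -3.7 kcal/mol and -2.2 kcal/mol; this step lies inside that span. The barrier at M06-2X/def2-TZVP with the class's median added came within 0.9 kcal/mol of the barrier at ωB97M-V/def2-TZVP in eight of ten or more of these steps: allow for as much on a next step of the class. Tried on this step: 17.4 kcal/mol expected, 17.9 kcal/mol found at ωB97M-V/def2-TZVP: off by 0.5 kcal/mol, inside the allowance.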